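Notes to self: a diazoalkane meets an internal alkyne, and there are two ways to join them.

Start with the drawings. The diazo molecule is `CC[CH:1]=[N+:2]=[N-:9]`: C1 carries an ethyl group and a hydrogen, and it is bonded to N2, which is bonded to the terminal N9. The alkyne is `CC(=O)OC[C:3]#[C:7]C`: the triple bond runs between C3 and C7, C3 carries the acetoxymethyl group, a methylene joined to the acetate oxygen, and C7 carries a plain methyl group.

The atoms that must bond are fixed: C1 and N9 on one side, C3 and C7 on the other. That leaves two pairings. Path 1 is `CC[CH:1]=[N+:2]=[N-:9].CC(=O)OC[C:3]#[C:7]C>>CC[C@H:1]1[N:2]=[N:9][C:3](COC(C)=O)=[C:7]1C`: C1-C7 forms and N9-C3 forms. The ethyl carbon ends up beside the methyl carbon, and the acetoxymethyl group ends up on the carbon bonded to nitrogen. Path 2 is `CC[CH:1]=[N+:2]=[N-:9].CC(=O)OC[C:3]#[C:7]C>>CC[C@H:1]1[N:2]=[N:9][C:7](C)=[C:3]1COC(C)=O`: C1-C3 forms and N9-C7 forms. Here the ethyl carbon ends up beside the acetoxymethyl carbon, and the methyl group ends up on the carbon bonded to nitrogen. Both products hold a ring of five atoms: C1, N2, N9, C3 and C7. In each, C1-N2 drops to a single bond and C3-C7 goes from triple to the ring double bond. The products are `CC[C@H]1N=NC(COC(C)=O)=C1C` on path 1 and `CC[C@H]1N=NC(C)=C1COC(C)=O` on path 2.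

From these structures alone, one would expect the two ends of the alkyne to differ only faintly in electronic terms. The forecaster reasoned that the methylene would insulate the ester from the triple bond. The electronic bias should then be small, and the size of the groups should become the main question. The forecaster pictured C1 as the centre that would have to come closest to the alkyne. It reasoned that joining C1 to C7 would keep the ethyl group away from the acetoxymethyl branch. It thought that N9, a small atom, could sit near C3 with little penalty. On path 2 the two largest groups would meet at the forming carbon-carbon bond. The forecaster expected that path 1 would have the lower barrier.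

Convention for everything from here on: the level is ωB97M-V/def2-TZVP//B3LYP-D3(BJ)/def2-SVP in the gas phase, the energies are given in electronic energy and a barrier is counted from the separated molecules, unless something else is named. On the barriers, the blind forecast that path 1 would have the lower barrier does not hold: the barrier in electronic energy above the separated molecules at ωB97M-V/def2-TZVP//B3LYP-D3(BJ)/def2-SVP in the gas phase on path 2, 13.5 kcal/mol, and that on path 1, 14.1 kcal/mol, are about the same.

Next, the saddle points. At both transition states the reacting atoms form a ring of five atoms. For the bond changes and charges below, by bond order is meant the Wiberg bond order in the IAO basis, by charge the IAO charge, at B3LYP-D3(BJ)/def2-SVP. How far have the new bonds come on path 1? C1-C7 stands at 30% of its change in bond order at the transition state of path 1, and N9-C3 stands at 21% of its change in bond order. The same question for path 2: C1-C3 stands at 28% of its change in bond order at the transition state of path 2, and N9-C7 stands at 22% of its change in bond order. The transition state is early in both paths.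

Back to the two barriers. Path 2 and path 1 lie too close to name a winner. In numbers, the barrier in electronic energy above the separated molecules at ωB97M-V/def2-TZVP//B3LYP-D3(BJ)/def2-SVP in the gas phase of path 1 and that of path 2 lie 0.6 kcal/mol apart, which counts as about the same.

Now the charges. The two paths are about the same in the charge on C1 and the charge on N9, all at the transition state. That leaves the two alkyne carbons to look at. Path 1 has -0.06 e on C7 at the transition state of path 1 and -0.10 e on C3. Path 2 has -0.11 e on C3 at the transition state of path 2 and -0.05 e on C7.

Past the saddle points come the two rings: the reaction energy in electronic energy between the separate, relaxed molecules of the two sides at ωB97M-V/def2-TZVP//B3LYP-D3(BJ)/def2-SVP in the gas phase on path 2, -61.5 kcal/mol, and that on path 1, -62.3 kcal/mol, are about the same.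

Last entry, the two barriers at the level of the geometries: the barrier in electronic energy above the separated molecules at B3LYP-D3(BJ)/def2-SVP in the gas phase on path 1, 10.9 kcal/mol, is higher than that on path 2, 9.0 kcal/mol.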